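Which bonds change, and at which atoms, in `C[C:6]1=[C:5](Br)[C:3](=[O:7])[C:4](=[O:9])[O:1]1>>C[C:6]([C:5](Br)=[C:3]=[O:7])=[O:1].[C-:4]#[O+:9]`? As drawn, from left to right, this step is a loss of carbon monoxide from a furan-2,3-dione to an alpha-oxoketene. Two bonds have to break, O1-C4 and C4-C3, and none between separate atoms has to be made. The reactant is a five-membered ring of O1, C4, C3, C5 and C6. C4 carries the carbonyl oxygen O9 and is bonded to the ring oxygen O1; C3 carries the carbonyl oxygen O7; C5 bears the bromine, C6 bears the methyl group, and C5-C6 is the double bond of the ring. Both broken bonds end at C4, and C4 with O9 becomes carbon monoxide, where C4-O9 rises to a triple bond. In the open chain, O1-C6 rises to a double bond, the ketone at C6; C5-C6 drops to a single bond; C3-C5 rises to a double bond, which makes C3 the ketene carbon. Measured from the reactant at its lowest located minimum, the two barriers share one level, B3LYP-D3(BJ)/def2-SVP in the gas phase, which also gave geometries and harmonic frequencies; in this class one molecule passes through the saddle point. Vibrations keep half a quantum each even at absolute zero: the zero-point energy; its change on the way to the saddle point goes into the barrier. With zero-point energy the barrier of this step reads 27.5 kcal/mol, in electronic energy 30.3 kcal/mol: they differ by the correction, -2.8 kcal/mol. Among 337 steps of this class the correction runs from -3.0 kcal/mol to -2.6 kcal/mol in four cases of five, with -2.8 kcal/mol as its median; the step told here lies inside that range. With only the electronic barrier of a further step in hand: take off 2.8 kcal/mol, keep 0.2 kcal/mol as margin; at least four of five counted steps lay inside. Here: 30.3 kcal/mol less 2.8 kcal/mol leaves 27.5 kcal/mol, against 27.5 kcal/mol computed: 0.0 kcal/mol apart, inside the margin.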